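`C[C@H](CC#N)[c:5]1[n:7][s:8][c:3](=O)[o:2]1`

The bonds at stake are C5-O2 and S8-C3, both drawn in the ring on the left of this reaction: `C[C@H](CC#N)[c:5]1[n:7][s:8][c:3](=O)[o:2]1>>C[C@H](CC#N)[C:5]#[N+:7][S-:8].O=[C:3]=[O:2]`. The step drawn here, read from left to right, is a loss of carbon dioxide from a 1,3,4-oxathiazol-2-one to a nitrile sulfide. The left side is a single molecule, a five-membered heterocycle. Its ring atoms, in order, are C5, N7, S8, C3 and O2, with O2 bonded back to C5. C3 carries a double-bonded oxygen outside the ring. C5 carries the side chain, whose stereogenic carbon bears a hydrogen, a methyl group and a cyanomethyl group. C5-O2 and S8-C3 are both broken, and the right side holds no bond between atoms that were apart on the left. The right side has two molecules. One is carbon dioxide, made of C3, O2 and the oxygen that stood outside the ring, and in it C3-O2 rises to a double bond. The other is the nitrile sulfide, an open chain in which C5-N7 is drawn as a triple bond and S8 stands at the end, bonded to N7 alone. N7 bears a formal positive charge and S8 a formal negative charge, whereas the left side bears no formal charges. By reaction energy is meant the difference between the separate, relaxed molecules of the two sides; only the level of the energy changes: the geometries are those of B3LYP-D3(BJ)/def2-SVP; the comparison is of electronic energies in the gas phase. This step's reaction energy is 17.3 kcal/mol at B3LYP-D3(BJ)/def2-SVP and 14.3 kcal/mol at B3LYP-D3(BJ)/def2-TZVP; that is a shift of -3.0 kcal/mol. Among the 261 steps counted for this class, the median shift is -2.9 kcal/mol and eight of ten fall between -3.2 kcal/mol and -2.2 kcal/mol; this step, one of those counted, lies inside that span. Given a further step of the class, take 2.9 kcal/mol off the value at B3LYP-D3(BJ)/def2-SVP, and the result estimates its reaction energy at B3LYP-D3(BJ)/def2-TZVP, give or take 0.7 kcal/mol, that span's farthest reach from its median; the margin is on the shift between the two levels alone, not on how accurate either level is. Worked on this step, 17.3 kcal/mol less 2.9 kcal/mol makes 14.4 kcal/mol; the value computed at B3LYP-D3(BJ)/def2-TZVP is 14.3 kcal/mol, 0.1 kcal/mol away, inside the margin.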